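What happens, bond by bond, in this step: `C[N+:6]([B-:1](F)(F)[CH2:4][C:7](c1ccncc1)=[CH2:9])=[CH2:2]>>C[N:6]([B:1](F)F)[CH2:2][CH2:9][C:7](c1ccncc1)=[CH2:4]`?

Start with the ring of six atoms in which the bonds change: B1, C4, C7, C9, C2 and N6. In the reactant B1 holds C4 and N6, C4 is joined to C7, C7 carries a double bond to C9, and N6 carries a double bond to C2. Between C9 and C2 there is still a gap. Boron bears two fluorines and a formal negative charge, N6 bears a methyl group and a formal positive charge, and C7 bears a pyridine ring through its carbon opposite the ring nitrogen.

As drawn, from left to right, this step is a transfer of the allyl group from boron to the imine carbon within the adduct of an allylborane with an imine, over a ring of six, giving an aminoborane.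

Reading the two sides of the drawing, C9-C2 forms and C4-B1 breaks. C7-C4 rises to a double bond, while C9-C7 and N6-C2 each drop to a single bond.

How long are the two changing bonds at the saddle point, and how far has each come? The reactant has C4-B1 measuring 1.63 Å at the reactant end of the path. The optimised saddle point, a boat, has lengths of 2.10 Å for C9-C2 and 1.87 Å for C4-B1 at the transition state, and the product has C9-C2 measuring 1.54 Å at the product end of the path. Progress is read from bond orders, and by bond order is meant the Wiberg bond order in the IAO basis, by charge the IAO charge, at B3LYP-D3(BJ)/def2-SVP. C9-C2 stands at 45% of its change in bond order at the transition state, and C4-B1 stands at 36% of its change in bond order. On average the two forming and breaking bonds stand at 41% of their change in bond order.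

And the other ring bonds at that point? The calculation has C7-C4 with a bond order of 1.30, C9-C7 with a bond order of 1.41 and N6-C2 with a bond order of 1.39. The link between boron and nitrogen, drawn single on both sides, shows B1-N6 with a bond order of 0.88.

Where between reactant and product does this saddle point lie? The transition state is central, and along the path the bonds change in one stage.

How high is the climb to it? Energies are given in electronic energy with zero-point energy at ωB97M-V/def2-TZVP//B3LYP-D3(BJ)/def2-SVP in the gas phase and a barrier is counted from the minimum at the reactant end of the path, unless something else is named. The calculation gives a barrier that comes to 17.5 kcal/mol above the minimum at the reactant end of the path, in electronic energy with zero-point energy at ωB97M-V/def2-TZVP//B3LYP-D3(BJ)/def2-SVP in the gas phase.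

Does a surrounding medium alter that height? The barrier, counted from the reactant at its lowest located minimum, rises by 3.2 kcal/mol on the way from the gas phase into the SMD (solvation model based on density) continuum model of acetonitrile, at B3LYP-D3(BJ)/def2-SVP, in electronic energy.

Where does the step end? The path finishes at a reaction energy that comes to -20.6 kcal/mol between the minima at the two ends of the path, in electronic energy with zero-point energy at ωB97M-V/def2-TZVP//B3LYP-D3(BJ)/def2-SVP in the gas phase.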